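Begin with what stays the same on both sides of the step: every bond, the benzene ring fused to a saturated six-membered ring that holds a methylated nitrogen, and the second benzene ring with its methoxy group. Here is the molecule, drawn once for start and end alike: `C[O:6][c:4]1cccc[c:5]1[C:8]([NH:7][c:3]1c2c(ccc1)CN(CC2)C)=[O:1]`. Energies and structures stem from a neural network potential named OrbMol v2.

What moves, then? No bond forms or breaks: this is a rotation about the bond from carbon to nitrogen of an N-aryl amide. Look at what sits on that bond. C8 carries O1 and, through C5, the methoxy-bearing ring; N7 carries H7 and, through C3, the fused ring system. Beside C5 you find C4, which holds the methoxy oxygen O6, and beside C3 you find the ring carbon that carries the saturated ring's chain.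

The drawing leaves several things open, and you can put them as questions. Which neighbour of N7 faces O1 at each end? Where does H7 stand relative to O6? Does the turn stay on a single bond? What happens at the nitrogen on the way? Take them in order.

The side of O1 is held by C3 at the outset and by H7 at the finish. At the outset H7···O6 is 1.9 Å, at the top 3.6 Å, at the finish 3.7 Å. C5-C8 turns as well on the way. The twist about C5-C8 (zero when flat) moves from about 10° through about 35° at the top to about 50°. N7-C3 turns as well on the way. At the outset the sum of the three bond angles at N7 is 359°, at the top about 340°, at the finish 360°.

Now follow the motion through its three points. What does the turning bond do? C8-N7 moves from 1.36 Å at the outset to 1.44 Å at the top and to 1.37 Å at the finish. Read the torsions next. The torsion O1-C8-N7-H7 is about -170° at the outset, 71° at the top and about 10° at the finish. The torsion angle O1-C8-N7-C3 reads -62° at the top, against about -5° at the outset and about -175° at the finish. What does the summit look like from the carbonyl side? At the top both groups on N7 lean toward O1, one on each face of the carbonyl plane. And the bonds at C8? C8-O1 is 1.22 Å at the outset, 1.20 Å at the top and 1.22 Å at the finish. C8-C5 measures 1.49 Å at the top, against 1.51 Å at the outset and 1.50 Å at the finish.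

Now for the price of the turn. Gas-phase electronic energy is meant, counted from the starting minimum, unless said otherwise. You pay a 17.3 kcal/mol barrier in electronic energy, and the same climb comes to a free energy barrier of 16.4 kcal/mol at 298 K and one atmosphere (low modes treated after Grimme). The path was followed from a single starting conformer. Where does the step end? The end lies at 0.8 kcal/mol in electronic energy against the start, which counts as level. In free energy at 298 K the end lies at 0.6 kcal/mol against the start.

Keep one thing in mind about these numbers. OrbMol v2 aims to copy ωB97M-V with def2-TZVPD. Does the bond have another way round? Just one of the two paths over the top was followed.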